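`[N-:9]=[N+:4]=[O:5].COC[CH:3]=[C:7](C)C>>COC[C@@H:3]1[O:5][N:4]=[N:9][C:7]1(C)C`

`[N-:9]=[N+:4]=[O:5].CCO[CH:3]=[C:7](C)C>>CCO[C@H:3]1[O:5][N:4]=[N:9][C:7]1(C)C`

The two reactions drawn here belong to one class: read from left to right, each is a 1,3-dipolar cycloaddition of nitrous oxide to an alkene.

The single change between the two structures is the group on C3: the methoxymethyl member carries a methylene carbon bound to C3, with a methoxy oxygen beyond it, and the ethoxy member carries an oxygen bound directly to C3, with an ethyl group beyond it. That group stands on an atom that gains a bond in the cycloaddition. Everything else in the drawings is shared. The partner in each reaction is nitrous oxide, a three-atom chain with terminal nitrogen N9, central nitrogen N4 and terminal oxygen O5, drawn with a negative charge on N9 and a positive charge on N4. The alkene in each has a double bond between C3 and C7; C3 bears one hydrogen beside the varied group, and C7 bears two methyl groups. In both reactions two bonds form, O5-C3 and N9-C7, and no atom pair comes apart. C3-C7 drops to a single bond, O5-N4 drops to a single bond, and N9-N4 is drawn double on each side of the arrow. Each product is a five-membered ring of C3, O5, N4, N9 and C7, and the varied group stays on C3.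

For either member a barrier is the height above the separated molecules; every barrier below is an electronic energy in the gas phase; the energies at both levels rest on the geometries optimised at B3LYP-D3(BJ)/def2-SVP; a gap is called only where it is larger than 1.0 kcal/mol. At B3LYP-D3(BJ)/def2-SVP, the methoxymethyl member has a barrier of 23.5 kcal/mol and the ethoxy member one of 19.8 kcal/mol, a gap of 3.7 kcal/mol with the ethoxy member as the lower. At ωB97M-V/def2-TZVP one finds a barrier of 29.3 kcal/mol for the methoxymethyl member and of 25.8 kcal/mol for the ethoxy member; the ethoxy member's is the lower by 3.5 kcal/mol. Set against B3LYP-D3(BJ)/def2-SVP, ωB97M-V/def2-TZVP moves the methoxymethyl member's barrier by +5.8 kcal/mol and the ethoxy member's by +6.0 kcal/mol; the ethoxy member's barrier less the methoxymethyl member's makes a gap of -3.7 kcal/mol before the change and of -3.5 kcal/mol after, a move of 0.2 kcal/mol. Taking the counted pairs of the class together, 214 pairs of 201 reactions, barriers move by 5.4 kcal/mol in the median, gaps by 0.4 kcal/mol, each taken without its sign; in eight of ten pairs the gap moves by 0.9 kcal/mol at most; where the gap is called at B3LYP-D3(BJ)/def2-SVP, in 120 pairs, the order holds at ωB97M-V/def2-TZVP in 100, turns in none and is too close to call in 20; the count takes in this pair too. If a further pair of this class is in question, carry the gap over from B3LYP-D3(BJ)/def2-SVP to ωB97M-V/def2-TZVP unchanged and allow 0.9 kcal/mol, which covers eight cases of ten; a single barrier is another matter: its median move, 5.4 kcal/mol, is at least twice the gap's, 0.4 kcal/mol; the 0.9 kcal/mol comes from the spread of the gaps' moves and says nothing of the error of either level. Here the gap moves by 0.2 kcal/mol, which is within the allowance of 0.9 kcal/mol; the order of the two holds, with the ethoxy member the lower at B3LYP-D3(BJ)/def2-SVP as at ωB97M-V/def2-TZVP.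

How often such an estimate holds was counted on some computed cases of the class; for further cases it may hold less often.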